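`[CH:2]#[N+:6][CH2-:1].c1cc([C:3]#[CH:4])ccn1`

Two bonds have to be made, C2-C4 and C1-C3, and the drawing to read them from is `[CH:2]#[N+:6][CH2-:1].c1cc([C:3]#[CH:4])ccn1>>c1cc([C:3]2=[CH:4][CH:2]=[N:6][CH2:1]2)ccn1`. The step drawn here, read from left to right, is a 1,3-dipolar cycloaddition of a nitrile ylide to an alkyne. The nitrile ylide is a chain of three heavy atoms: C2 carries one hydrogen and a triple bond to N6, N6 carries the formal plus charge, and C1 is a methylene end with the formal minus charge. Its partner is a pyridine with an ethynyl group on the ring carbon opposite the ring nitrogen: C3 is the alkyne carbon attached to that ring, and C4 is the terminal alkyne carbon with one hydrogen. On the right stands one neutral molecule with a five-membered ring made of C1, N6, C2, C4 and C3. C2-C4 joins the hydrogen-bearing end of the ylide to the terminal alkyne carbon. C1-C3 joins the methylene end to the alkyne carbon that holds the pyridine ring. Of the bonds as drawn, none is cut outright. The alkyne bond C4-C3 is a double bond in the product, and the carbon-nitrogen triple bond of the ylide is a double bond there too. The formal charges on N6 and C1 are gone. Only the level of the energy changes: the geometries are those of B3LYP-D3(BJ)/def2-SVP; each reaction energy is taken between the separate, relaxed molecules of the two sides; the comparison is of electronic energies in the gas phase. For this step the calculation gives a reaction energy of -92.2 kcal/mol at M06-2X/def2-TZVP and of -96.3 kcal/mol at ωB97M-V/def2-TZVP; that is a shift of -4.1 kcal/mol. Within the class, over 296 counted steps, shifts run from -5.7 kcal/mol to -4.2 kcal/mol in eight cases of ten, with a median of -4.8 kcal/mol; among those counted, this step lies over that span. With a further step of this class in hand, its reaction energy at M06-2X/def2-TZVP less 4.8 kcal/mol stands for the one at ωB97M-V/def2-TZVP, usually to within 0.9 kcal/mol, as far as that span reaches from the median; that margin is on the change of level alone. For this step the rule yields -92.2 kcal/mol less 4.8 kcal/mol, that is -97.0 kcal/mol; the value computed at ωB97M-V/def2-TZVP is -96.3 kcal/mol; 0.7 kcal/mol apart, inside the margin; a step beyond the span's end nearer the median can still lie inside the margin, which is the span's longer side.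

How often such an estimate holds was counted on some computed cases of the class; for further cases it may hold less often.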